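For the step `C[S:2][O:8][CH2:9][C:1]#[C:3]c1c(F)c(F)c(F)c(F)c1F>>C[S@@:2](=[O:8])[C:3](c1c(F)c(F)c(F)c(F)c1F)=[C:1]=[CH2:9]`, state how high the barrier is, how long C3-S2 and C9-O8 are at the transition state, and where on the path that transition state stands.

On seeing the structures the forecaster thought that the sulfur-oxygen linkage of the sulfoxide would be much stronger than the weak single bond of the sulfenate. The step drawn here, read from left to right, is a [2,3]-sigmatropic rearrangement of a propargylic sulfenate to an allenyl sulfoxide.

The structures can be read atom by atom. On the left, S2 carries a methyl group and O8, O8 is bonded to the methylene carbon C9, C9 is joined to C1, and C1 is triple-bonded to C3, which bears the pentafluorophenyl ring. C3-S2 forms and C9-O8 breaks. O8-S2 is a single bond on the left and a double bond on the right. C1-C9 is likewise single on the left and double on the right, while C3-C1 is triple on the left and double on the right, so C1 ends up at the centre of an allene. The methyl group stays on sulfur and the pentafluorophenyl ring stays on C3. The reacting atoms S2, O8, C9, C1 and C3 form a ring of five atoms at the transition state.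

The forecaster reasoned that the step should therefore run clearly downhill. It reasoned that a downhill step across a preorganised ring should reach its transition state early. The forecaster expected C9-O8 to be stretched only slightly at that point, and it expected C3-S2 to be still long. It thought the pentafluorophenyl ring would make C3 electron-poor, which would help the sulfur lone pair engage that carbon. The forecaster concluded that the fluorines should lower the cost of reaching the transition state. It guessed a value for the barrier and for each of the two distances.

Now to the calculation. The optimised saddle point has a single imaginary frequency of 309i cm-1. As a convention, energies are given in electronic energy at ωB97M-V/def2-TZVP//B3LYP-D3(BJ)/def2-SVP in the gas phase, unless something else is named, and a barrier is counted from the minimum at the reactant end of the path.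

What is the energy balance of the step? The calculation puts it at a 0.2 kcal/mol reaction energy in electronic energy between the minima at the two ends of the path at ωB97M-V/def2-TZVP//B3LYP-D3(BJ)/def2-SVP in the gas phase.

How high is the climb? The climb to the saddle point is a 23.7 kcal/mol barrier in electronic energy above the minimum at the reactant end of the path at ωB97M-V/def2-TZVP//B3LYP-D3(BJ)/def2-SVP in the gas phase. The blind forecast of 18.0 kcal/mol for the barrier in electronic energy above the minimum at the reactant end of the path at ωB97M-V/def2-TZVP//B3LYP-D3(BJ)/def2-SVP in the gas phase came out 5.7 kcal/mol too low.

Where do the two bonds stand at that point? The bond to be broken starts with C9-O8 measuring 1.42 Å at the reactant end of the path, and the saddle point has C9-O8 measuring 1.88 Å at the transition state. The forecast of 1.95 Å for C9-O8 came out 0.07 Å too long, which counts as a hit.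

On the sulfur side, the new bond ends with C3-S2 measuring 1.90 Å at the product end of the path, and the optimised saddle point has C3-S2 measuring 2.32 Å at the transition state. The forecast of 2.45 Å for C3-S2 came out 0.13 Å too long, which counts as a hit.

As for the motion across the saddle point, C9-O8 makes up 86% of the stretching of the two forming and breaking bonds in the imaginary mode, and C3-S2 makes up 14% of the stretching of the two forming and breaking bonds in the imaginary mode.

For the bonds and atoms, charges are IAO charges and bond orders are Wiberg bond orders in the IAO basis, at B3LYP-D3(BJ)/def2-SVP. The two bonds in question show a C3-S2 bond order of 0.40 at the transition state beside a C9-O8 bond order of 0.48. The rest of the ring has a C1-C9 bond order of 1.42, an O8-S2 bond order of 1.13 and a C3-C1 bond order of 2.22.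

How is charge shared out around the ring? The path starts with S2 with a charge of 0.33 e at the reactant end of the path beside O8 with a charge of -0.49 e. The saddle point has S2 with a charge of 0.71 e at the transition state beside O8 with a charge of -0.64 e. The methylene carbon begins as C9 with a charge of -0.05 e at the reactant end of the path and appears at the saddle point as C9 with a charge of -0.14 e at the transition state.

How far along is the step? C3-S2 stands at 53% of its change in bond order, and C9-O8 stands at 50% of its change in bond order. On average the two forming and breaking bonds stand at 52% of their change in bond order. C3-S2 and C9-O8 are about equally far along at the transition state. The path runs in one stage, and along the path C3-S2 and C9-O8 change together. The blind forecast that the transition state would be early does not hold: the transition state is central.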